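In `C#C[C@H](C=O)[CH2:1][OH:5]>>[H][H].C#CC(C=O)[CH:1]=[O:5]`, what happens to H5-H1, C1-H1, O5-H5 and O5-C1, and what does the barrier of the step come to? In this step, as in every member of its class, a hydrogen-hydrogen bond forms, a carbon-hydrogen bond breaks, a hydrogen-oxygen bond breaks and a carbon-oxygen single bond becomes a double bond; the members are steps that start from one molecule, all from two public data sets and recomputed here. Of a structure only the changing bonds, and which of them have an atom in common, decide on membership; 9 non-hydrogen atoms is the largest member's size.

H5-H1 is the one bond that forms, and its two hydrogens start on different heavy atoms: H1 on C1 and H5 on O5. C1-H1 and O5-H5 break, and O5-C1 rises to a double bond. The reactant is a single open-chain molecule, a primary alcohol that also carries an aldehyde and a terminal alkyne. C1 is its methylene carbon: it bears H1, one further hydrogen and the hydroxyl oxygen O5, and O5 bears H5. C1 is bonded to a methine carbon, drawn as a stereocentre, which also bears a formyl group and an ethynyl group. Both hydrogens that end up in the new bond sit on neighbouring atoms, and all the atoms of the drawing are uncharged. The reacting atoms are C1, O5, H5 and H1, and at the saddle point they form a ring of four atoms. The products are molecular hydrogen and a dialdehyde whose central carbon bears two formyl groups and is drawn with its stereo mark gone. At C1 of the dialdehyde stand one hydrogen and the double bond to O5, which is now a carbonyl oxygen.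

B3LYP-D3(BJ)/def2-SVP for energies, geometries and harmonic frequencies alike, an ideal gas at 298.15 K and 1 atm; in this class one molecule passes through the saddle point, and barriers count from the minimum at the reactant end of the path. Zero-point energy, thermal enthalpy and entropy all change on the way up; the first two changes, and minus the temperature times the third, make the electronic barrier a free energy of activation. The electronic barrier of this step, 90.5 kcal/mol, becomes 84.7 kcal/mol in free energy: the correction amounts to -5.8 kcal/mol. Over 102 counted steps of the class: a median correction of -5.9 kcal/mol, -6.9 kcal/mol to -5.4 kcal/mol for four in five; this step's correction lies inside that range. With only the electronic barrier of a further step in hand: take off 5.9 kcal/mol, keep 1.0 kcal/mol as margin; at least four of five counted steps lay inside. Tried on this step: 90.5 kcal/mol with 5.9 kcal/mol taken off comes to 84.6 kcal/mol; the calculation gives 84.7 kcal/mol: 0.1 kcal/mol off, inside the margin.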